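`C[S@:5]([CH2:2][C:6](c1cccnc1)=[CH2:8])=[O:1]`

Five atoms form the ring I have to watch: S5, C2, C6, C8 and O1. The step as drawn is `C[S@:5]([CH2:2][C:6](c1cccnc1)=[CH2:8])=[O:1]>>C[S:5][O:1][CH2:8][C:6](c1cccnc1)=[CH2:2]`.

As drawn, from left to right, this step is a [2,3]-sigmatropic rearrangement of an allylic sulfoxide or selenoxide (the Mislow-Evans type).

I start with the left side. S5 carries the methyl group, C2 and O1, and it is drawn as a stereocentre. C2 is a methylene group joined to C6. C6 carries the pyridine ring and is double-bonded to C8. So the chain runs O1, S5, C2, C6, C8, and its two outer atoms are O1 and C8.

Now the right side. O1 sits between S5 and C8. S5 keeps its methyl group and has two neighbours. C2 has become the methylene end of the double bond on C6. C8 is a methylene group bonded to O1 and C6. The pyridine ring stays on C6 on both sides, outside the ring of five. The methyl group stays outside it too.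

That settles the drawn changes. One bond forms and one breaks: C8-O1 forms, C2-S5 breaks. C6-C2 rises to a double bond. C8-C6 drops to a single bond. S5-O1 drops to a single bond. I keep these labels in mind and leave the rest of the molecule aside.

Next I fix my terms. The level is B3LYP-D3(BJ)/def2-SVP in the gas phase and the energies are given in electronic energy, unless something else is named; a barrier is counted from the minimum at the reactant end of the path. By bond order is meant the Wiberg bond order in the IAO basis, by charge the IAO charge.

I commit to the path now. The path runs in one stage.

Where does the transition state lie? The transition state comes at 55% of the stretch of the path in which the bonds change.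

How far have the bond changes come there? Judged by how far the bond changes have come at the transition state, 46% on average (under 40% early, over 60% late), the transition state is central; the per cent of the stretch says where it lies on the way, which is another measure.

The bonds I read at this point are C8-O1 and C2-S5. 55% into the stretch of the path in which the bonds change, the electronic energy at B3LYP-D3(BJ)/def2-SVP in the gas phase stands at 13.6 kcal/mol above the minimum at the reactant end of the path; C8-O1 is 2.07 Å long (bond order 0.36), C2-S5 is 2.46 Å long (0.37).

How high is the climb? The calculation gives a 13.6 kcal/mol barrier in electronic energy above the minimum at the reactant end of the path at B3LYP-D3(BJ)/def2-SVP in the gas phase. Beside it stands a 26.2 kcal/mol barrier in electronic energy above the minimum at the reactant end of the path at ωB97M-V/def2-TZVP//B3LYP-D3(BJ)/def2-SVP in the gas phase.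

I take C8-O1 and C2-S5 once more at the next point I want. 98% into the stretch of the path in which the bonds change, the electronic energy at B3LYP-D3(BJ)/def2-SVP in the gas phase stands at 0.9 kcal/mol below the minimum at the reactant end of the path; C8-O1 is 1.47 Å long (bond order 0.90), C2-S5 is 2.87 Å long (0.05).

At 98% of that stretch the path is not yet at its end: the energy there lies 9.4 kcal/mol above the minimum at the product end of the path. The whole step comes to a -10.3 kcal/mol reaction energy in electronic energy between the minima at the two ends of the path at B3LYP-D3(BJ)/def2-SVP in the gas phase. The def2-SVP basis is too small for the bonds of oxidised sulfur. On the same geometries the more reliable ωB97M-V/def2-TZVP gives this step a reaction energy of +0.9 kcal/mol. In solution an allylic sulfoxide is as a rule more stable than its sulfenate, so that rearrangement usually runs slightly uphill.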